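We put the step on the board, `CS[C:4](=[S:9])[O:1][CH2:8]/[CH:6]=[CH:7]/OC(C)(C)C>>CS[C:4]([S:9][C@H:7](OC(C)(C)C)[CH:6]=[CH2:8])=[O:1]`, and mark the two bonds that define it: S9-C7 forms and O1-C8 breaks. As drawn, from left to right, this step is a [3,3] rearrangement of an O-allylic thiono compound to the S-allylic thiolo compound, drawn as one step. Reading along the chain, C4 carries a methylthio group, a double bond to S9 and a single bond to O1. O1 sits on the methylene carbon C8, and C8 is joined to C6, which is double-bonded to C7. C7 also bears the tert-butoxy group. Two further pairs of changes can be read off the product: C4-O1 rises to a double bond and S9-C4 drops to a single bond, while C8-C6 rises to a double bond and C6-C7 drops to a single bond.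

So we ask: at the saddle point, how long are the two reacting bonds, which has come further, and where does charge collect? The reacting atoms form a ring of six atoms there, in a boat shape. The saddle point shows 2.93 Å for S9-C7 and 2.11 Å for O1-C8 at the transition state. For scale, we have O1-C8 measuring 1.47 Å at the reactant end of the path and S9-C7 measuring 1.87 Å at the product end of the path.

Now the progress of each bond. Bond orders are Wiberg bond orders in the IAO basis and charges are IAO charges. O1-C8 has covered 70% of the way to its product bond order at the transition state, and S9-C7 has covered 16% of the way to its product bond order. At the transition state, S9-C7 is less advanced than O1-C8. On average the two forming and breaking bonds stand at 43% of their change in bond order at the transition state, and this is a central transition state.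

What of the other bonds in the ring? Around C4 the optimised structure has C4-O1 with a bond order of 1.52 at the transition state and S9-C4 with a bond order of 1.32. Along the three-carbon chain it has C8-C6 with a bond order of 1.52 and C6-C7 with a bond order of 1.36.

And the charge on the atom departing from C8? We compare O1 with a charge of -0.30 e at the reactant end of the path with O1 with a charge of -0.43 e at the transition state. For the atom arriving at C7, we compare S9 with a charge of -0.23 e at the reactant end of the path with S9 with a charge of -0.34 e at the transition state.

How high is the pass, and where does the step end? For the energies, the setting, unless another is named: free energy (low modes after Grimme, 1 atm), B3LYP-D3(BJ)/def2-SVP, the gas phase, with a barrier measured from the minimum at the reactant end of the path. The calculation gives a barrier that comes to 14.6 kcal/mol above the minimum at the reactant end of the path, in free energy (low modes after Grimme, 1 atm) at B3LYP-D3(BJ)/def2-SVP in the gas phase. The step closes with a reaction energy of -4.3 kcal/mol between the minima at the two ends of the path, in free energy (low modes after Grimme, 1 atm) at B3LYP-D3(BJ)/def2-SVP in the gas phase.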